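At the reactant end of the path, this case has two partners. One is `CC(C)(c1ccc([N+](=O)[O-])cc1)[C:6]#[CH:5]`, whose triple bond joins C6 to C5. C5 is the terminal carbon and bears a hydrogen; C6 bears a quaternary carbon, and that carbon carries two methyl groups and a six-membered ring with a nitro group para to the point of attachment. The other partner is `Cl[B:4](Cl)[Cl:9]`, in which B4 holds three chlorines, Cl9 among them. The right-hand side of the step is `CC(C)(c1ccc([N+](=O)[O-])cc1)/[C:6](=[CH:5]/[Cl:9])[B:4](Cl)Cl`. The step drawn here, read from left to right, is a haloboration of an alkyne, boron and the halogen adding to one side over four centres.

Comparing the two sides, C6-B4 forms, C5-Cl9 forms and B4-Cl9 breaks. C6-C5 is drawn triple on the left and double on the right. Cl9 passes from B4 to C5 and B4 takes up C6, so each of the two alkyne carbons ends with a new partner. B4 keeps two chlorines, and C5 keeps its hydrogen. The drawing places B4 and Cl9 on the same side of C6-C5 in the product. The nitro group and the two methyl groups are drawn alike on both sides. What the drawing leaves open is how the path runs: how high it climbs, where its transition state lies, and in what order these bonds change. What follows rests on one computed path for this one step.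

As a convention, unless something else is named, barriers are counted from the complex of the two partners and given in electronic energy, in the gas phase, at B3LYP-D3(BJ)/def2-SVP. Likewise, the bond orders are of Wiberg's kind, in the IAO basis and the charges are IAO charges.

The atoms to watch are B4, C6, C5 and Cl9, and in the calculation the point at 2% of the stretch of the path in which the bonds change has an electronic energy at B3LYP-D3(BJ)/def2-SVP in the gas phase of 10.6 kcal/mol above the complex of the two partners, with 2.52 Å for C6-B4 (bond order 0.10), 2.87 Å for C5-Cl9 (0.01), 1.77 Å for B4-Cl9 (1.13).

Where does the transition state lie? The transition state is reached at 42% of the stretch of the path in which the bonds change. Judged by how far the bond changes have come at the transition state, 40% on average (under 40% early, over 60% late), the transition state is central; the per cent of the stretch says where it lies on the way, which is another measure.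

How high does the path climb to reach it? The computed climb comes to a 22.5 kcal/mol barrier in electronic energy above the complex of the two partners at B3LYP-D3(BJ)/def2-SVP in the gas phase. Beside it stands a 24.8 kcal/mol barrier in electronic energy above the complex of the two partners at ωB97M-V/def2-TZVP//B3LYP-D3(BJ)/def2-SVP in the gas phase. The path runs in two stages through a single transition state, with no minimum between them.

Which bond has come furthest at the transition state? C6-B4 is further along than B4-Cl9 at the transition state, and at the transition state, C5-Cl9 is less advanced than C6-B4.

Do the bonds change together or one after the other? Along the path C5-Cl9 lags behind C6-B4, and along the path C5-Cl9 and B4-Cl9 change together.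

At what place on the stretch is each bond half changed? C6-B4 is half changed at 32% of the stretch of the path in which the bonds change, C5-Cl9 is half changed at 55% of that stretch, and B4-Cl9 is half changed at 59% of that stretch.

Turning to Cl9 and its two bonds, C5-Cl9 and B4-Cl9, the point at 50% of the stretch of the path in which the bonds change has an electronic energy at B3LYP-D3(BJ)/def2-SVP in the gas phase of 21.6 kcal/mol above the complex of the two partners, with 1.66 Å for C6-B4 (bond order 0.73), 2.33 Å for C5-Cl9 (0.40), 1.98 Å for B4-Cl9 (0.74).

At 50% of that stretch the path is not yet at its end: the energy there lies 33.3 kcal/mol above the minimum at the product end of the path. The calculation gives a reaction energy of -11.7 kcal/mol in electronic energy between the minima at the two ends of the path at B3LYP-D3(BJ)/def2-SVP in the gas phase.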